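What has to change between the two sides of this step, atom by atom?

Start with the groups that sit on the reacting atoms, as drawn here: `C/[N+:4]([CH2-:7])=[CH:9]/C#N.COC[CH:2]=[CH2:5]>>COC[C@@H:2]1[C@@H:9](C#N)[N:4](C)[CH2:7][CH2:5]1`.

The step drawn here, read from left to right, is a 1,3-dipolar cycloaddition of an azomethine ylide to an alkene.

The ylide is the first molecule on the left. N4 carries a methyl group and the formal positive charge, C7 is a methylene end with the formal negative charge, and C9, double-bonded to N4, carries one hydrogen and a cyano group. The alkene is methyl allyl ether: C5 is a methylene end, and C2 carries one hydrogen and a methoxymethyl group.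

The right side holds one neutral molecule, a pyrrolidine. Its ring has five atoms, four carbons and one nitrogen. Two bonds are new on this side. C9-C2 forms between the cyano-bearing carbon of the ylide and the methoxymethyl-bearing carbon of the alkene. C7-C5 forms between the two methylene ends. C2-C5 drops to a single bond. The nitrogen-carbon double bond of the ylide is a single bond in the ring, and the formal charges on N4 and C7 are gone. C2 and C9 are each drawn as stereocentres.

Electronic energies in the gas phase are used throughout; one set of geometries, optimised at B3LYP-D3(BJ)/def2-SVP, serves both levels; each reaction energy is taken between the separate, relaxed molecules of the two sides. This step's reaction energy is -53.0 kcal/mol at B3LYP/def2-SVP and -60.5 kcal/mol at B3LYP-D3(BJ)/def2-SVP; the shift is -7.5 kcal/mol. Over 449 counted steps of this class, the median shift is -8.0 kcal/mol and eight of ten fall between -9.3 kcal/mol and -6.5 kcal/mol; among those counted, this step lies inside that span. On a further step of the class, take 8.0 kcal/mol off the value at B3LYP/def2-SVP, and the result estimates that step's reaction energy at B3LYP-D3(BJ)/def2-SVP, give or take 1.5 kcal/mol (how far that span reaches from its median); that margin is on the change of level alone. On this step: -53.0 kcal/mol less 8.0 kcal/mol gives -61.0 kcal/mol; at B3LYP-D3(BJ)/def2-SVP the calculation gives -60.5 kcal/mol; the difference, 0.5 kcal/mol, is inside the margin.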